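Begin at the reactant end of the path, before any bond has started to change. The step as drawn is `C[B:9](C)[CH2:4]/[CH:7]=[CH:6]/c1ccc([N+](=O)[O-])cc1>>C[B:9](C)[C@@H:6](c1ccc([N+](=O)[O-])cc1)[CH:7]=[CH2:4]`. The step drawn here, read from left to right, is a 1,3-borotropic shift of an allylboron compound.

What do you have on the left? Start at the boron atom, B9. It carries two methyl groups and one carbon of a three-carbon chain, and that carbon is C4, a methylene group. Walk on from C4 and you reach C7, which bears one hydrogen, and C7 is joined by a double bond to C6. C6 also bears one hydrogen, and its remaining neighbour is a benzene ring. That ring carries a nitro group para to the point where C6 is attached. The double bond is drawn trans, so C4 and the ring stand on opposite sides of it.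

And on the right? You find the same atoms, linked in a new way. B9 still carries its two methyl groups, and its third carbon is now C6. C6 has four different neighbours: B9, C7, a hydrogen and the nitrophenyl ring, and it is drawn as a stereocentre. C7 and C4 now make up a vinyl group on C6, with C4 as its methylene end.

Which bonds change? Take them one at a time, by their labels. B9-C6 forms. B9-C4 breaks. C4-C7 rises to a double bond. C7-C6 drops to a single bond.

What stands at the reacting atoms? Boron bears its two methyl groups at both ends of the step. C4, the carbon that boron leaves, bears two hydrogens. C7, in the middle of the chain, bears one hydrogen. C6, the carbon that boron reaches, bears one hydrogen and the aryl ring. So the boron atom passes from a carbon with hydrogens alone to a carbon that holds the nitrophenyl ring. The nitro group stands on that ring, at the para position.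

At B3LYP-D3(BJ)/def2-SVP in the gas phase: electronic energies, counted from the minimum at the reactant end of the path; a bond's progress is the share made of its change in Wiberg bond order between the path's two ends. 16.0 kcal/mol is the barrier, +5.8 kcal/mol the reaction energy. The saddle point has B9-C6 at 1.78 Å (bond order 0.60) and B9-C4 at 1.95 Å (bond order 0.48). At the saddle point the two forming and breaking bonds have come 59% of their way on the mean; its class, 52 steps computed alike, has a median of 54%, with eight of ten from 51% to 58%: this step lies at the upper edge of that span, within a point of its end. These steps split at their median reaction energy, +5.4 kcal/mol: the less uphill half has its saddle points at a median of 53%, the other half at 54%: within a point of each other: in this class the two halves do not part; this step is of the more uphill half. Over 116 classes computed alike the classes' saddle points lie at a median of 27% in the most downhill third of the classes, by their median reaction energies (-107.7 kcal/mol to -31.9 kcal/mol), of 40% in the middle third and of 51% in the third at the uphill end (-6.0 kcal/mol to +37.8 kcal/mol); this step's class, at +5.4 kcal/mol, stands in the last third; for related steps textbooks know this direction, the more downhill the earlier the saddle point, as the Hammond postulate. Within 4 points of the median of this step's class: there lie eight of ten or more of its steps, and so much a next step of the class has to allow for.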